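`Fc1ccccc1[C:6]#[N+:5][O-:7].C[C:4](C)=[CH2:9]`

The bonds to settle are C6-C4, O7-C9, C6-N5 and C4-C9, in this reaction: `Fc1ccccc1[C:6]#[N+:5][O-:7].C[C:4](C)=[CH2:9]>>C[C:4]1(C)[C:6](c2ccccc2F)=[N:5][O:7][CH2:9]1`. C6-C4 and O7-C9 are the two bonds that form. No bond breaks as drawn. C6-N5 is a triple bond on the left and drops to a double bond, and C4-C9 drops to a single bond. O7-N5 is drawn as a single bond on both sides.

Which atoms of each partner do the bonding? The nitrile oxide offers a chain of three atoms, C6, N5 and O7, with N5 in the middle and bonded to both of the others. C6 and O7 are the ends of that chain. The alkene offers its two carbons, C4 and C9.

Which end meets which? C4 carries two methyl groups, and C9 is the methylene end. The product joins C4 to C6 and C9 to O7. So C4 ends up bonded to four carbons, and C9 stands between C4 and O7.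

What becomes of the formal charges? The reactant as drawn has a positive charge on N5 and a negative charge on O7. The product is drawn with no formal charges: N5 has a double bond to C6 and a single bond to O7, and O7 has single bonds to N5 and C9.

What stays untouched? The fluorophenyl ring remains on C6, with its fluorine on the ring carbon adjacent to the one bearing C6. The two methyl groups remain on C4.

What shape does all this give? Going round the product from C4 through C6, N5, O7 and C9 leads back to C4, so the product holds a five-membered ring with the C6-N5 double bond inside it. C6-C4 and O7-C9 form in the same step, at one saddle point, where the reacting atoms form a ring of five atoms.

How high is the barrier to that saddle point?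

Energies are electronic, at B3LYP-D3(BJ)/def2-SVP; the barrier is counted from the complex of the two partners; each number in a solvent rests on single points at the gas-phase geometries and is set against the gas phase; 0.5 kcal/mol or less counts as about the same. The calculation finds a barrier of 19.9 kcal/mol in the gas phase. In the conductor-like model acetonitrile raises the barrier by 0.4 kcal/mol and toluene raises it by 0.2 kcal/mol: both count as about the same as in the gas phase. In SMD acetonitrile raises the barrier by 0.6 kcal/mol and toluene raises it by 0.5 kcal/mol: the second counts as about the same as in the gas phase. For each solvent the two continuum models, the conductor-like one and SMD, give barriers within 0.5 kcal/mol of each other.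

Charges are IAO charges. The labelled atoms are C6, N5 and O7 of the nitrile oxide and C4 and C9 of the alkene; at them C6-C4 and O7-C9 form, C6-N5 drops to a double bond and C4-C9 drops to a single bond. Signs aside, the labelled atoms bear 0.28 e less charge at the transition state than at the reactant end of the path. Of every 100 of the 7,221 steps computed alike whose labelled atoms bear over 0.10 e less charge, signs aside, at the transition state, acetonitrile in the conductor-like model lowers the barrier in 31, leaves it about the same in 37 and raises it in 32: this step is one of the 37 with about the same barrier; in SMD acetonitrile raises this step's barrier.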